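Note to self: forecast first, numbers after. The forecaster saw the structures, the bonds that change, the level and the medium, and it saw no number from the calculation. Those structures are where these notes start too. The step is this one: `[CH2:2]=[N+:1]=[N-:8].O=[N+]([O-])c1ccc([C:9]#[CH:5])cc1>>O=[N+]([O-])c1ccc([C:9]2=[CH:5][CH2:2][N:1]=[N:8]2)cc1`.

The step drawn here, read from left to right, is a 1,3-dipolar cycloaddition of a diazo compound to an alkyne.

Partner A is `[CH2:2]=[N+:1]=[N-:8]`, which bears N1, C2 and N8, and partner B is `[CH:5]#[C:9]c1ccc([N+](=O)[O-])cc1`, which bears C5 and C9.

Partner A is a chain of three heavy atoms, C2, N1 and N8, with the positive formal charge on N1 and the negative one on N8. Partner B has its triple bond between C5 and C9. C5 carries the terminal hydrogen. C9 sits on the benzene ring, and the nitro group stands para to it. Two bonds form, C2-C5 and N8-C9, and they close a five-membered ring of C2, N1, N8, C9 and C5. As drawn, C2-N1 drops to a single bond and C5-C9 drops to a double bond. N1-N8 is drawn double on both sides.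

The forecaster reasoned first toward a barrier. It reasoned that the cost would lie in distorting both partners toward the ring geometry. The forecaster expected early orbital overlap to offset part of that cost. The forecaster thought that the nitro group would pull electron density out of the ring and out of the alkyne. It expected that pull to lower the acceptor orbital of partner B. Donation from partner A should then come easier than with an unsubstituted alkyne. That should keep the barrier down, and the forecaster guessed a value for it.

Then came the lengths. The forecaster reasoned that the aryl ring on C9 would make N8-C9 the later bond. The carbon-carbon contact should be the more advanced one at the saddle point, and the nitrogen-carbon contact should stay noticeably longer. It guessed one distance for each. The forecaster expected an early saddle point because the reaction should release a great deal of energy and both bonds should still be long there.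

Now the calculation's side, starting with energies. Unless something else is named, an energy here is an electronic energy at ωB97M-V/def2-TZVP on geometries from B3LYP-D3(BJ)/def2-SVP in the gas phase and a barrier is counted from the separated molecules. The climb from the two molecules comes out as a barrier of 14.9 kcal/mol in electronic energy above the separated molecules at ωB97M-V/def2-TZVP//B3LYP-D3(BJ)/def2-SVP in the gas phase. The blind forecast of 13.5 kcal/mol for the barrier in electronic energy above the separated molecules at ωB97M-V/def2-TZVP//B3LYP-D3(BJ)/def2-SVP in the gas phase proved 1.4 kcal/mol too low, which counts as a hit. The step as a whole has a reaction energy of -58.1 kcal/mol in electronic energy between the separate, relaxed molecules of the two sides at ωB97M-V/def2-TZVP//B3LYP-D3(BJ)/def2-SVP in the gas phase.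

Next, the frontier orbitals of the two partners. The calculation places the HOMO of partner A at -6.1 eV at B3LYP-D3(BJ)/def2-SVP, and opposite it stands the LUMO of partner B at -2.8 eV at B3LYP-D3(BJ)/def2-SVP. For the two possible pairings, the gap from the HOMO of partner B to the LUMO of partner A at B3LYP-D3(BJ)/def2-SVP, 5.9 eV, is larger than the gap from the HOMO of partner A to the LUMO of partner B at B3LYP-D3(BJ)/def2-SVP, 3.3 eV.

On to the geometry of the saddle point. The optimised structure has a C2-C5 distance of 2.15 Å at the transition state. The forecast of 2.18 Å for C2-C5 proved 0.03 Å too long, which counts as a hit. At the second new contact the structure shows an N8-C9 distance of 2.58 Å. The forecast of 2.45 Å for N8-C9 proved 0.13 Å too short, which counts as a hit. The closed ring at the other end of the path has a C2-C5 distance of 1.49 Å at the product end of the path and an N8-C9 distance of 1.44 Å.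

What kind of path connects these two ends? The path runs in one stage. The saddle point carries a single imaginary frequency of 447i cm-1. In that motion, C2-C5 makes up 80% of the stretching of the two forming bonds in the imaginary mode.

The charges are IAO charges and the bond orders are of Wiberg's kind, in the IAO basis, at B3LYP-D3(BJ)/def2-SVP. How far has each bond come at the top of the climb? The two new bonds appear as C2-C5 with a bond order of 0.35 at the transition state and N8-C9 with a bond order of 0.16. The bonds of the starting molecules stand as C2-N1 with a bond order of 1.30, C5-C9 with a bond order of 2.51 and N1-N8 with a bond order of 2.35. C2-C5 has made 34% of its change in bond order, and N8-C9 has made 15% of its change in bond order. On average the two forming bonds stand at 24% of their change in bond order. The step has a synchronicity of 0.62 at the transition state.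

Charge moves between the partners as well. Partner A has given up 0.17 e of charge at the transition state, and partner B has taken up 0.17 e of charge at the transition state. The methylene end carries a charge of -0.42 e on C2 at the reactant end of the path and then a charge of -0.28 e on C2 at the transition state.

As to where the top of the climb lies along the path, the blind forecast that the transition state would be early holds: the saddle point is early.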